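`CC(=O)c1cs[c:2]([N:1]=[N+:5]=[N-:3])[n:8]1`

How high is the barrier of the step below, and which number does "the barrier" stand for?

The azido group sits on C2 through N1, and C2 is also bonded to N8, the ring nitrogen of a thiazole. An acetyl group sits on the ring carbon next to N8. The reaction as drawn is `CC(=O)c1cs[c:2]([N:1]=[N+:5]=[N-:3])[n:8]1>>CC(=O)c1cs[c:2]2[n:1][n:5][n:3][n:8]12`. The step drawn here, read from left to right, is an azide-tetrazole ring closure. The one new bond is N8-N3, and no bond is drawn as breaking. The product has a five-membered tetrazole ring fused to the thiazole.

The forecaster reasoned that the barrier should depend on how nucleophilic N8 is and on the cost of bending the azide toward N8. It reasoned that the acetyl group would pull density away from N8 and would push the barrier upward. The sulfur of the thiazole should compensate for part of that. For the energy of the step, the forecaster expected the stabilization of the new ring and its extra sigma bond to be offset by the lost delocalization of the azide and by repulsion among four adjacent nitrogens. The forecaster concluded that these terms should nearly cancel. It expected the acetyl group to tip the balance slightly toward the open azide.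

Energies are given in electronic energy at ωB97M-V/def2-TZVP//B3LYP-D3(BJ)/def2-SVP in the gas phase, unless something else is named, and a barrier is counted from the reactant at its lowest located minimum. The calculation gives a 22.9 kcal/mol barrier in electronic energy above the reactant at its lowest located minimum at ωB97M-V/def2-TZVP//B3LYP-D3(BJ)/def2-SVP in the gas phase. On this height, the blind forecast of 24.0 kcal/mol for the barrier in electronic energy above the reactant at its lowest located minimum at ωB97M-V/def2-TZVP//B3LYP-D3(BJ)/def2-SVP in the gas phase lies 1.1 kcal/mol over the calculated value and counts as a hit.

The zero-point term comes in next, and the saddle point then stands at a 22.4 kcal/mol barrier in electronic energy with zero-point energy above the reactant at its lowest located minimum at ωB97M-V/def2-TZVP//B3LYP-D3(BJ)/def2-SVP in the gas phase. The enthalpy of activation is the enthalpy of the saddle point minus that of the reactant, so it holds the electronic term along with zero-point and thermal energy. Its value for this closure is a 21.7 kcal/mol barrier in enthalpy above the reactant at its lowest located minimum at ωB97M-V/def2-TZVP//B3LYP-D3(BJ)/def2-SVP in the gas phase. Going from electronic energy to enthalpy at B3LYP-D3(BJ)/def2-SVP in the gas phase lowers the barrier, counted from the reactant at its lowest located minimum, by 1.2 kcal/mol. Free energy comes next, with a 23.3 kcal/mol barrier in free energy (harmonic, 1 atm) above the reactant at its lowest located minimum at ωB97M-V/def2-TZVP//B3LYP-D3(BJ)/def2-SVP in the gas phase. Going from electronic energy to free energy (harmonic, 1 atm) at B3LYP-D3(BJ)/def2-SVP in the gas phase moves the barrier, counted from the reactant at its lowest located minimum, by 0.4 kcal/mol, which counts as about the same. The change of standard state gives a 23.3 kcal/mol barrier in free energy (harmonic, 1 M) above the reactant at its lowest located minimum at ωB97M-V/def2-TZVP//B3LYP-D3(BJ)/def2-SVP in the gas phase. The treatment of the low modes supplies a 23.1 kcal/mol barrier in free energy (low modes after Grimme, 1 atm) above the reactant at its lowest located minimum at ωB97M-V/def2-TZVP//B3LYP-D3(BJ)/def2-SVP in the gas phase. With that treatment and the other standard state, the value is a 23.1 kcal/mol barrier in free energy (low modes after Grimme, 1 M) above the reactant at its lowest located minimum at ωB97M-V/def2-TZVP//B3LYP-D3(BJ)/def2-SVP in the gas phase.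

The step leads to the fused product. The path ends with a reaction energy of 1.5 kcal/mol in electronic energy between the minima at the two ends of the path at ωB97M-V/def2-TZVP//B3LYP-D3(BJ)/def2-SVP in the gas phase. The geometry method by itself returns a reaction energy of 7.8 kcal/mol in electronic energy between the minima at the two ends of the path at B3LYP-D3(BJ)/def2-SVP in the gas phase. The separate molecules show a reaction energy of 1.5 kcal/mol in electronic energy between the separate, relaxed molecules of the two sides at ωB97M-V/def2-TZVP//B3LYP-D3(BJ)/def2-SVP in the gas phase. The blind forecast of 1.0 kcal/mol for the reaction energy in electronic energy between the separate, relaxed molecules of the two sides at ωB97M-V/def2-TZVP//B3LYP-D3(BJ)/def2-SVP in the gas phase lies 0.5 kcal/mol under the calculated value and counts as a hit.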